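The forecaster thought first that the imine would be unactivated. The reaction as drawn is `Cl[C:5]1=[CH:9]C[CH:2]=[CH:4]1.C/[N:1]=[CH:8]/C1CC1>>C[N:1]1[C@@H:2]2C[C@@H:9]([C:5](Cl)=[CH:4]2)[C@H:8]1C1CC1`. As drawn, from left to right, this step is a hetero-Diels-Alder reaction of a diene with a heterodienophile. Partner A is `Cl[C:5]1=[CH:9]C[CH:2]=[CH:4]1`, which bears C2, C4, C5 and C9, and partner B is `C/[N:1]=[CH:8]/C1CC1`, which bears N1 and C8. Read from the drawing, two bonds form, C9-C8 and C2-N1, and they join the two molecules into a bicyclic product. C5-C4 rises to a double bond, while C9-C5, C4-C2 and C8-N1 each drop to a single bond. The methylene carbon of the five-membered ring lies between C9 and C2 and stays bonded to both. The chlorine stays on C5, the cyclopropyl group stays on C8, and the methyl group stays on N1.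

Three questions stand open: how high is the barrier, how long are the two new bonds at the transition state, and what does that transition state look like? The forecaster reasoned that an imine of this kind would be a poor match for partner A. It reasoned that the ring of partner A would reach the needed geometry easily, and that this should keep the barrier from becoming extreme. The forecaster expected C9-C8 to be the more advanced bond, beside a cyclopropyl group that it pictured as electron-rich. It expected the bond to the electronegative nitrogen to lag at a greater distance. The forecaster judged that partly formed bonds and a barrier of that height would make the transition state central.

Is there a saddle point at all? The calculation locates one with a single imaginary frequency of 519i cm-1, and along the path the bonds change in one stage. How high does it stand? Here the level is ωB97M-V/def2-TZVP//B3LYP-D3(BJ)/def2-SVP in the gas phase, energies are told in electronic energy and a barrier is measured from the separated molecules, save where something else is named. One answer is a barrier of 21.9 kcal/mol in electronic energy above the separated molecules at B3LYP-D3(BJ)/def2-SVP in the gas phase. A second answer, the one to weigh, is a barrier of 27.1 kcal/mol in electronic energy above the separated molecules at ωB97M-V/def2-TZVP//B3LYP-D3(BJ)/def2-SVP in the gas phase. The blind forecast of 27.0 kcal/mol for the barrier in electronic energy above the separated molecules at ωB97M-V/def2-TZVP//B3LYP-D3(BJ)/def2-SVP in the gas phase was 0.1 kcal/mol too low, which counts as a hit. And the balance of the whole step? It comes to a -16.2 kcal/mol reaction energy in electronic energy between the separate, relaxed molecules of the two sides at ωB97M-V/def2-TZVP//B3LYP-D3(BJ)/def2-SVP in the gas phase.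

That leaves the question of what the climb is made of. The electronic distortion energy of partner B at B3LYP-D3(BJ)/def2-SVP in the gas phase, 16.8 kcal/mol, is smaller than that of partner A, 24.3 kcal/mol. Bringing the two deformed partners into contact comes with an electronic interaction energy of -19.3 kcal/mol between the two distorted partners at the transition state at B3LYP-D3(BJ)/def2-SVP in the gas phase. Which orbital pair stands closer in energy? The gap from the HOMO of partner A to the LUMO of partner B at B3LYP-D3(BJ)/def2-SVP, 6.3 eV, is larger than the gap from the HOMO of partner B to the LUMO of partner A at B3LYP-D3(BJ)/def2-SVP, 5.8 eV.

Now the geometry of the saddle point. The optimised structure has C9-C8 measuring 2.13 Å at the transition state. The forecast of 2.15 Å for C9-C8 was 0.02 Å too long, which counts as a hit. For the bond to nitrogen, the computed structure shows C2-N1 measuring 2.06 Å. The forecast of 2.40 Å for C2-N1 was 0.34 Å too long. The finished bonds come to C9-C8 measuring 1.57 Å at the product end of the path and C2-N1 measuring 1.49 Å.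

How far have the bonds come at the saddle point? By bond order is meant the Wiberg bond order in the IAO basis, at B3LYP-D3(BJ)/def2-SVP. The bond order of C9-C8 at the transition state, 0.44, and that of C2-N1, 0.43, are about the same. The remaining bonds of partner A carry a bond order of 1.44 for C5-C4 at the transition state, a bond order of 1.32 for C9-C5 and a bond order of 1.37 for C4-C2. In partner B the computed value is a bond order of 1.40 for C8-N1. Do the two new bonds change in sequence? Along the path C9-C8 and C2-N1 change together, and of the stretching of the two forming bonds in the imaginary mode, C9-C8 makes up 51%. At the transition state, C9-C8 and C2-N1 are about equally far along. How much of the change is done? The two forming bonds have made 45% of their change in bond order on average at the transition state. And the look of the saddle point as a whole? The blind forecast that the transition state would be central holds: the saddle point is central.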